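In the reactant `CS[C:6](=[S:4])[O:9][C@@H:5](CC#N)[CH3:7]`, C5 carries O9, the methyl carbon C7 and a cyanomethyl group. O9 links C5 to C6, and C6 bears the thiocarbonyl sulfur S4 and a methylthio group. On C7 sits the hydrogen H7. The whole step is `CS[C:6](=[S:4])[O:9][C@@H:5](CC#N)[CH3:7]>>CS[C:6]([SH:4])=[O:9].N#CC[CH:5]=[CH2:7]`. The step drawn here, read from left to right, is a Chugaev elimination. H7 leaves C7 and goes to S4: the H7-S4 bond forms, while H7-C7 and C5-O9 break. The drawn structures also show C7-C5 rising to a double bond, O9-C6 rising to a double bond and C6-S4 dropping to a single bond. The atoms H7, S4, C6, O9, C5 and C7 form a ring of six atoms at the transition state.

From these structures the forecaster reasoned that the cyanomethyl group on C5 would withdraw electrons and leave C5 less able to carry positive charge. It expected a barrier above that of a plain secondary alkyl substrate. The terminal, unconjugated alkene was expected to offer no help on the product side either. The forecaster argued that C5-O9 should change before H7-S4, with O9 departing and charge building at C5. S4 should then complete the transfer of H7. The forecaster expected a central transition state and a path in one stage.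

For the numbers, unless something else is named, an energy here is an electronic energy at B3LYP-D3(BJ)/def2-SVP in the gas phase, and a barrier is counted from the minimum at the reactant end of the path. By bond order is meant the Wiberg bond order in the IAO basis. Take C5-O9 and H7-S4: at 24% of the stretch of the path in which the bonds change the electronic energy at B3LYP-D3(BJ)/def2-SVP in the gas phase is 23.7 kcal/mol above the minimum at the reactant end of the path, with H7-S4 at 2.09 Å (bond order 0.09), H7-C7 at 1.11 Å (0.84), C5-O9 at 1.76 Å (0.69).

Where does the transition state lie? The transition state comes at 58% of the stretch of the path in which the bonds change. On its position, the blind forecast that the transition state would be central holds: the three forming and breaking bonds have made 47% of their change in bond order at the transition state, on average: by that measure (under 40% early, over 60% late) it is central; where it lies on the way, in per cent of the stretch, is another measure.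

How high is the barrier? The calculation gives a barrier in electronic energy above the minimum at the reactant end of the path at ωB97M-V/def2-TZVP//B3LYP-D3(BJ)/def2-SVP in the gas phase that comes to 40.0 kcal/mol. Along the path itself stands a barrier in electronic energy above the minimum at the reactant end of the path at B3LYP-D3(BJ)/def2-SVP in the gas phase that comes to 33.6 kcal/mol. The blind forecast of 38.0 kcal/mol for the barrier in electronic energy above the minimum at the reactant end of the path at B3LYP-D3(BJ)/def2-SVP in the gas phase came out 4.4 kcal/mol too high.

Do the bonds change together or one after the other? C5-O9 is half changed at 46% of the stretch of the path in which the bonds change; H7-C7 is half changed at 63% of that stretch; H7-S4 is half changed at 65% of that stretch. C5-O9 is further along than H7-S4 at the transition state, and C5-O9 is further along than H7-C7 at the transition state. As for the sequence, the blind forecast that C5-O9 would change before H7-S4 along the path has the numbers leaning in its favour: they put C5-O9 ahead, though not by enough on every measure for a firm call. The forecast that the path would run in one stage holds: along the path the bonds change in one stage.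

Turn now to H7-S4 and H7-C7: at 99% of the stretch of the path in which the bonds change the electronic energy at B3LYP-D3(BJ)/def2-SVP in the gas phase is 16.6 kcal/mol above the minimum at the reactant end of the path, with H7-S4 at 1.36 Å (bond order 0.91), H7-C7 at 1.98 Å (0.05), C5-O9 at 2.39 Å (0.04). The point at 99% of that stretch is not the path's end: its energy stands 11.1 kcal/mol above the minimum at the product end of the path. In the calculation the step has a reaction energy of 5.5 kcal/mol in electronic energy between the minima at the two ends of the path at B3LYP-D3(BJ)/def2-SVP in the gas phase.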